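The bonds that have to be made and broken can be named by their atom labels once the reaction stands in front of us: `CO[C:3]1=[C:6](OC)[C@H:5](c2ccoc2)[C:2]1=O>>CO[C:3](/[C:6](OC)=[CH:5]\c1ccoc1)=[C:2]=O`. As drawn, from left to right, this step is an electrocyclic ring opening of a cyclobutenone to a vinylketene.

On the left, `CO[C:3]1=[C:6](OC)[C@H:5](c2ccoc2)[C:2]1=O` is a four-membered carbon ring: C2 is the ketone carbon, C3 and C6 are joined by the ring double bond, and C5 is the saturated ring carbon. On the right, `CO[C:3](=[C:2]=O)/[C:6](=[CH:5]\c1ccoc1)OC` is an open chain that ends in a ketene, with C2 double-bonded to its oxygen and to C3. One bond breaks: C2-C5, the ring bond between the ketone carbon and the saturated carbon. No bond forms between atoms that were apart on the left. The other changes are changes of bond type between atoms already joined. C2-C3 rises to a double bond. C6-C5 rises to a double bond. C3-C6 drops to a single bond. The ketene carbon C3 carries one methoxy group, and C6 carries the other. C5 carries a hydrogen and a furan ring, and it is a stereocentre on the left. On the right, the furan ring and C3 stand on the same side of the C6-C5 double bond.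

The class is one in which one molecule becomes another; each reaction energy is the difference between the minima at the two ends of the path: what the product side has, less what the reactant side has; the geometries, the harmonic frequencies and the energies all come from one level, B3LYP-D3(BJ)/def2-SVP in the gas phase. In electronic energy the reaction energy is 15.4 kcal/mol, with zero-point energy 14.1 kcal/mol: this step's correction comes to -1.3 kcal/mol. The correction is a change in zero-point energy, the energy that every vibration keeps even at absolute zero: no molecule is gained or lost here, so the correction reflects stiffer or softer vibrations, not more or fewer of them. Leaving the class aside and counting all 550 computed steps in which one molecule becomes another, none larger than 23 non-hydrogen atoms, the median correction is +0.3 kcal/mol, four in five from -1.0 kcal/mol to +2.1 kcal/mol; so a step of no known class is estimated by its electronic reaction energy unchanged, with 1.8 kcal/mol as the margin. In this class by itself 127 steps are counted: a median correction of -0.9 kcal/mol, with four in five from -1.3 kcal/mol to -0.5 kcal/mol; the step told here stands at the lower end of that range. For a further step of the class: take 0.9 kcal/mol off its electronic reaction energy to obtain the one with zero-point energy; margin 0.4 kcal/mol, as far as that range reaches from the median; both margins are on the correction between the two kinds of energy, neither on the level's own error. On this step the coarser rule adds nothing: 15.4 kcal/mol against 14.1 kcal/mol computed, 1.3 kcal/mol apart, inside the coarser rule's margin of 1.8 kcal/mol. With the class's median instead, 15.4 kcal/mol less 0.9 kcal/mol makes 14.5 kcal/mol, 0.4 kcal/mol away from the computed 14.1 kcal/mol, inside the class's margin of 0.4 kcal/mol; on this step the class's rule is the closer of the two.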